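Bonds to settle in `c1coc([C:12]2=[CH:6][CH2:9][CH2:3][CH:10]=[CH:7]2)c1.Cl[C:8]#[CH:13]>>c1coc(-[c:12]2[cH:7][cH:10][cH:3][cH:9][cH:6]2)c1.Cl[CH:8]=[CH2:13]`: H9-C13 and H3-C8 form, H9-C9 and C3-H3 break. As drawn, from left to right, this step is a transfer of two hydrogens from a cyclohexadiene to an alkyne, drawn as one step. The ring partner is `[CH:10]1=[CH:7][C:12](c2ccco2)=[CH:6][CH2:9][CH2:3]1`, a six-membered carbon ring. C12-C6 and C10-C7 are its double bonds, joined through the single bond between C12 and C7. A furyl group is bonded to C12 through the furan carbon next to oxygen. C9 and C3 are neighbouring methylene carbons, and H9 on C9 and H3 on C3 are the hydrogens that leave. The other partner, `[CH:13]#[C:8]Cl`, has chlorine on C8 and one hydrogen on C13, with C13-C8 as the triple bond. H3 goes to the chlorine-bearing carbon and H9 to the other alkyne carbon. New in `[cH:3]1[cH:10][cH:7][c:12](-c2ccco2)[cH:6][cH:9]1` is the benzene ring: C9-C3, C9-C6 and C3-C10 gain double-bond character, and C9 and C3 each bear one hydrogen. New in `[CH2:13]=[CH:8]Cl` is the double bond C13-C8, with C8 bearing chlorine and the former H3, and C13 bearing the former H9 and its original hydrogen. Barriers from the separated molecules, in electronic energy, in the gas phase, on geometries optimised at B3LYP-D3(BJ)/def2-SVP. The barrier of this step: 32.6 kcal/mol at M06-2X/def2-TZVP; 32.7 kcal/mol at ωB97M-V/def2-TZVP; the move, +0.1 kcal/mol. Its class, 46 steps computed alike, has a median of 0.0 kcal/mol for that change, with eight of ten from -0.4 kcal/mol to +0.6 kcal/mol: this step lies inside that span. A small median move, 0.0 kcal/mol: the allowance is what to mind; what carries over to a next step computed alike is the barrier at M06-2X/def2-TZVP plus the class's median, with an allowance of 0.6 kcal/mol, as an estimate of the barrier at ωB97M-V/def2-TZVP: it held in eight of ten or more of these steps. Left as they are, this step's two barriers are 0.1 kcal/mol apart; the sum with the median is 32.6 kcal/mol, 0.1 kcal/mol the distance left: within the allowance. The 46 steps counted include this step.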